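The question is which bonds change in the step `C[C:3]1=[C:8](c2ccccc2F)[N:9](C)[C:6](=[O:5])[C:1]1=O>>C[C:3](/[C:8](c1ccccc1F)=[N:9]/C)=[C:1]=O.[C-:6]#[O+:5]`, and what the calculation gives for it. In the reactant `C[C:3]1=[C:8](c2ccccc2F)[N:9](C)[C:6](=[O:5])[C:1]1=O`, N9 carries a methyl group and is bonded to both C6 and C8. C8 carries a fluorophenyl group, whose fluorine stands on the aryl carbon next to the point of attachment, and C3 carries a methyl group. C6 bears O5 as a carbonyl oxygen, and its neighbour C1 bears a second carbonyl oxygen, with C1 standing between C6 and C3. The step drawn here, read from left to right, is a loss of carbon monoxide from a pyrrole-2,3-dione to an imidoylketene.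

The ring of the reactant has five atoms, four of them carbon and one nitrogen. The product side holds two molecules: the open-chain imidoylketene `C[C:3](/[C:8](c1ccccc1F)=[N:9]/C)=[C:1]=O` and carbon monoxide `[C-:6]#[O+:5]`, which consists of C6 and O5. Two bonds break, N9-C6 and C6-C1, and these are the two bonds that tie C6 into the ring. The drawing shows no new link between atoms that were apart in the reactant; what is new lies in the bond orders between atoms already joined. N9-C8 rises to a double bond. C3-C8, the double bond of the ring, drops to a single bond. C1-C3 rises to a double bond, and C1 then has two double bonds, one to C3 and one to its oxygen. C6-O5, a double bond in the reactant, is drawn as a triple bond in carbon monoxide, with a formal negative charge on C6 and a formal positive charge on O5.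

Electronic energies in the gas phase are used throughout; both levels are run on one set of geometries, from B3LYP-D3(BJ)/def2-SVP; reaction energies are differences between the separate, relaxed molecules of the two sides. For this step the calculation gives a reaction energy of 43.3 kcal/mol at B3LYP-D3(BJ)/def2-SVP and of 32.5 kcal/mol at ωB97M-V/def2-TZVP; the shift is -10.8 kcal/mol. Over 226 counted steps of this class, shifts run from -11.2 kcal/mol to -9.6 kcal/mol in eight cases of ten, with a median of -10.5 kcal/mol; this step, one of those counted, lies inside that span. For a further step of this class, the estimate of the reaction energy at ωB97M-V/def2-TZVP is the value at B3LYP-D3(BJ)/def2-SVP less 10.5 kcal/mol, allowing 0.9 kcal/mol (how far the span above reaches from its median); such a margin covers the move from one level to the other and says nothing of the error left at the second. For this step the rule yields 43.3 kcal/mol less 10.5 kcal/mol, that is 32.8 kcal/mol; the value computed at ωB97M-V/def2-TZVP is 32.5 kcal/mol, 0.3 kcal/mol away, inside the margin.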